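What are the labelled atoms in `O=[C:9]1[C:6](=[O:2])[CH2:3][CH:5]=[CH:13]1>>O=[C:9]=[CH:13][CH:5]=[CH2:3].[O+:2]#[C-:6]`? The reactant `O=[C:9]1[CH:13]=[CH:5][CH2:3][C:6]1=[O:2]` is a ring of five carbons. C9 and C6 are neighbouring carbonyl carbons of that ring. O2 is the oxygen on C6, while the oxygen on C9 goes unlabelled. C3 is the methylene carbon next to C6. C5 and C13 are the two alkene carbons, each with one hydrogen, and C13 is bonded to C9.

What are the labelled atoms in `C[C:10](C)=[N:8][CH:4]=[C:12]=N>>[H]/N=[C:12]1\[CH:4]=[N:8][C:10]1(C)C`? The reactant `C[C:10](C)=[N:8][CH:4]=[C:12]=N` is an open chain. C10 is an imine carbon that bears two methyl groups and is doubly bonded to N8. N8 is singly bonded to C4, a carbon with one hydrogen. C4 is doubly bonded to C12. C12 is in turn doubly bonded to a terminal nitrogen, which carries a hydrogen and goes unlabelled.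

Which bonds change when the ring of carbons reacts? C6 is held in the ring by two single bonds. C6-C3 breaks and C6-C9 breaks. C6 departs with O2 as carbon monoxide, `[O+:2]#[C-:6]`, drawn with a triple bond and a formal charge on each atom. Among the four carbons left, C3-C5 rises to a double bond, C5-C13 drops to a single bond, and C13-C9 rises to a double bond. At the transition state five of the six labelled atoms lie in a ring, and a bond that changes lies outside it.

What is there at the end that was absent at the start? The other product, `O=[C:9]=[CH:13][CH:5]=[CH2:3]`, is an open chain. C9 now holds two cumulated double bonds, one to its oxygen and one to C13, which is the pattern of a ketene. C5 and C3 make up a terminal alkene, and C3 is still a methylene carbon. The ring is gone.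

Which bonds change in the open chain? C10 and C12 are the two ends of the run of four labelled atoms. C10-C12 forms. Along the run, C10-N8 drops to a single bond, C4-N8 rises to a double bond, and C4-C12 drops to a single bond. At the transition state the reacting atoms make up a ring of four atoms.

What is new at the end here? The product `[H]/N=[C:12]1\[CH:4]=[N:8][C:10]1(C)C` is a ring of four atoms, three carbons and one nitrogen. C10 has become a saturated carbon with its two methyl groups and ring bonds to N8 and C12. C12 keeps its double bond to the unlabelled nitrogen, and that bond now stands outside the ring. The cumulated pair of double bonds is gone.

Where are the two drawings alike? In each, a run of alternating double and single bonds shifts by one position along four atoms. In each, a carbon with two cumulated double bonds takes part.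

Where do they part? The first reaction opens a ring and ends with the cumulated unit; the second reaction starts from such a unit and closes a ring. In the first reaction two bonds break and none forms; in the second reaction one bond forms and none breaks. The first reaction has oxygen beside carbon among its labelled atoms, the second reaction nitrogen. On the count of molecules and the part of hydrogen, the first reaction's one reactant molecule ends as two molecules, the second reaction's stays one; in neither is a hydrogen among the atoms whose bonds form or break.

How high is each barrier, and by which convention is it counted? The level is ωB97M-V/def2-TZVP on geometries from B3LYP-D3(BJ)/def2-SVP in the gas phase throughout; each barrier is counted from the minimum at the reactant end of the path. Zero-point and thermal terms come from the frequencies at B3LYP-D3(BJ)/def2-SVP, at 298.15 K. For the first reaction, in kcal/mol: 42.6 in electronic energy, 39.3 with zero-point energy, 40.1 as an enthalpy, 38.4 as a free energy (harmonic, 1 atm), 38.4 as a free energy (low modes after Grimme, 1 M). From electronic energy to free energy, the second reaction's barrier in kcal/mol reads 38.9, 38.0 (zero-point energy added), 37.6 (enthalpy), 38.3 (free energy, harmonic, 1 atm), 38.3 (free energy, low modes after Grimme, 1 M).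

What does zero-point energy do to each barrier? In the calculation, adding zero-point energy moves the first reaction's barrier by -3.3 kcal/mol and the second reaction's by -0.9 kcal/mol: the first reaction's step is the lower by 2.4 kcal/mol.

What comes with the step from enthalpy to free energy? From enthalpy to free energy (harmonic, 1 atm) the second reaction's barrier shifts by +0.7 kcal/mol and the first reaction's by -1.7 kcal/mol; 2.4 kcal/mol lies between the two steps, and the higher one is the second reaction's.

Where do the two zero-point steps stand among other computed reactions of their kinds? Set beside its own kind, among the 1,588 computed reactions in which one molecule ends as more the zero-point step has a median of -4.2 kcal/mol and its first and last tenth at -6.1 kcal/mol and -2.3 kcal/mol: the first reaction's, -3.3 kcal/mol, lies between these two tenths. In the other group, among the 5,363 computed reactions in which one molecule stays one the zero-point step has a median of -2.2 kcal/mol and its first and last tenth at -3.9 kcal/mol and -0.9 kcal/mol: the second reaction's, -0.9 kcal/mol, lies between these two tenths.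

What does the change of standard state do? Moving the standard state from 1 atm to 1 M leaves both free-energy barriers as they are: in each reaction one species goes in and one saddle point comes out.

Where does that leave the two barriers side by side? By the computed values, in electronic energy the first reaction's barrier is the higher by 3.7 kcal/mol, in free energy (low modes after Grimme, 1 M) by 0.1 kcal/mol: the gap has shrunk by 3.6 kcal/mol.

How common is this order of the zero-point steps among such pairs? Here the zero-point step is the lower for the reaction whose molecule ends as more, as in 66 of 100 pairs of this kind.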